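`C/[N:1]=[CH:4]/[O:7][C:8](=O)C1CCC1`

A methyl group sits on N1 and one hydrogen on C4 in the step as drawn, `C/[N:1]=[CH:4]/[O:7][C:8](=O)C1CCC1>>C[N:1]([CH:4]=[O:7])[C:8](=O)C1CCC1`. The step drawn here, read from left to right, is a Mumm rearrangement.

What is the reactant? N1 is doubly bonded to C4, and C4 carries O7. O7 is singly bonded to C8, the carbon of an acyl group. C8 bears a carbonyl oxygen and a cyclobutane ring of four carbons.

How are the reacting atoms linked? N1, C4, O7 and C8 stand in one chain in the reactant, with N1 and C8 at its two ends and C4 and O7 between them.

Which bonds change? C8 passes from O7 to N1: N1-C8 forms and O7-C8 breaks. C4-O7 rises to a double bond, and C4-N1 drops to a single bond.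

What is the product? N1 bears both C4 and C8. C4 and O7 make up a formyl group. Two carbonyl groups now stand on the one nitrogen.

All barriers rest on electronic energies from B3LYP-D3(BJ)/def2-SVP; each barrier stands above the reactant at its lowest located minimum; nothing was optimised in a solvent model: the gas-phase geometries are kept, and the energy in such a model is computed on them as they are. For this step a barrier of 18.1 kcal/mol in a conductor-like polarizable continuum model of acetonitrile stands beside one of 18.0 kcal/mol in the SMD (solvation model based on density) continuum model of acetonitrile; that makes a shift of -0.1 kcal/mol. In the class as counted, 155 steps, the shifts centre on a median of -0.5 kcal/mol, with eight of ten inside -0.8 kcal/mol to -0.3 kcal/mol; this step is one of the counted; it lies above that span. For a further step that belongs to this class, the barrier in the SMD model of acetonitrile is estimated as the one in the conductor-like model of acetonitrile less 0.5 kcal/mol; the margin that goes with the estimate is 0.3 kcal/mol, the farthest that the span runs from its median; what the margin covers is the shift's spread among the counted steps, not a model's error; the margin of this class is larger than half of its median shift (0.3 kcal/mol against 0.5 kcal/mol): in eight of ten counted steps the barrier shifts the same way, by -0.8 kcal/mol at one end and -0.3 kcal/mol at the other. Carried out on this step, the rule gives 18.1 kcal/mol less 0.5 kcal/mol, that is 17.6 kcal/mol, while the SMD model of acetonitrile gives 18.0 kcal/mol; the two lie 0.4 kcal/mol apart, outside the margin; had nothing been taken off, only 0.1 kcal/mol would lie between the two: this step is served better without the rule.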